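`[H]/[N:4]=[C:8](C)\[C:7](C)=[C:1](/C)O`

A: Start with the atoms as drawn. N4 carries a hydrogen and a double bond to C8. C8 and C7 each carry a methyl group, and C7 has a double bond to C1. C1 carries a methyl group and the hydroxyl group.

B: So that is a chain of four heavy atoms with something on every one. What is the step?

A: As drawn, it is `[H]/[N:4]=[C:8](C)\[C:7](C)=[C:1](/C)O>>C[C@:8]12[NH:4][C@@:7]1(C)[C@:1]2(C)O`.

B: Which bonds change?

A: C1-C8 forms and C7-N4 forms. C1-C7 drops to a single bond, and C8-N4 drops to a single bond. The hydroxyl group stays on C1. The drawn product holds two three-membered rings, one all carbon and one with a nitrogen.

B: What would someone reason from the structures alone?

A: The forecaster reasoned that two fused small rings would cost a great deal. It expected the conjugation of the chain to be lost as well. It concluded that the step would be strongly uphill and that the transition state would resemble the cage closely. It expected a late transition state and made a blind estimate of the barrier.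

B: And the two new bonds?

A: The forecaster mistook C1 for the electron-rich carbon, which in this enol is C7, and so argued that C1 would attack electrophilic C8 first. It expected the nitrogen to close onto C7 only once C1-C8 was largely formed. That would make two stages through one saddle point.

B: Then let us fix the ground rules for the numbers.

A: The level is B3LYP-D3(BJ)/def2-SVP in the gas phase and the energies are given in electronic energy, unless something else is named; a barrier is counted from the minimum at the reactant end of the path. Charges are IAO charges and bond orders are Wiberg bond orders in the IAO basis.

B: Where do C1-C8 and C7-N4 stand in the calculation on the climb?

A: 49% into the stretch of the path in which the bonds change, the electronic energy at B3LYP-D3(BJ)/def2-SVP in the gas phase stands at 90.5 kcal/mol above the minimum at the reactant end of the path; C1-C8 is 1.85 Å long (bond order 0.46), C7-N4 is 2.14 Å long (0.45).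

B: Where does the transition state lie?

A: The transition state comes at 56% of the stretch of the path in which the bonds change. At the transition state, C1-C8 and C7-N4 are about equally far along. The blind forecast that the transition state would be late holds: judged by how far the bond changes have come, the transition state is late.

B: How high is that saddle point?

A: The calculation gives a barrier of 92.0 kcal/mol in electronic energy above the minimum at the reactant end of the path at B3LYP-D3(BJ)/def2-SVP in the gas phase. Beside it stands a barrier of 93.9 kcal/mol in electronic energy above the minimum at the reactant end of the path at ωB97M-V/def2-TZVP//B3LYP-D3(BJ)/def2-SVP in the gas phase. The blind forecast of 55.0 kcal/mol for the barrier in electronic energy above the minimum at the reactant end of the path at B3LYP-D3(BJ)/def2-SVP in the gas phase was 37.0 kcal/mol too low.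

B: What do C1-C8 and C7-N4 look like past the saddle point?

A: 74% into the stretch of the path in which the bonds change, the electronic energy at B3LYP-D3(BJ)/def2-SVP in the gas phase stands at 83.3 kcal/mol above the minimum at the reactant end of the path; C1-C8 is 1.66 Å long (bond order 0.79), C7-N4 is 1.97 Å long (0.77). The point at 74% of that stretch is not the path's end: its energy stands 36.6 kcal/mol above the minimum at the product end of the path. The step carries a reaction energy of 46.7 kcal/mol in electronic energy between the minima at the two ends of the path at B3LYP-D3(BJ)/def2-SVP in the gas phase.

B: Do C1-C8 and C7-N4 change together or one after the other?

A: The blind forecast that the path would run in two stages does not hold: along the path the bonds change in one stage. The forecast that C1-C8 would change before C7-N4 along the path stays open: the calculation does not settle it.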